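Each reacting atom in `O=C1CC[N+:5](=[CH2:6])[N-:4]1.CCC[C:9]#[C:1]C>>CCC[C:9]1=[C:1](C)[CH2:6][N:5]2CCC(=O)[N:4]21` carries its own neighbours. On the left stands a five-membered ring with two adjacent nitrogens. N4 bears the formal negative charge and is bonded to the ring's carbonyl carbon. N5 bears the formal positive charge and carries, besides N4 and a ring methylene, the exocyclic methylene C6, joined to it by a double bond. The partner is an internal alkyne, in which C1 carries a methyl group and C9 a propyl group.

The step drawn here, read from left to right, is a 1,3-dipolar cycloaddition of an azomethine imine to an alkyne.

Two bonds form: C6-C1 joins the methylene carbon of the azomethine imine to the methyl-bearing alkyne carbon, and N4-C9 joins the negatively charged nitrogen to the propyl-bearing alkyne carbon. C6-N5 drops to a single bond, and C1-C9, triple in the alkyne, becomes a double bond. The product has a new five-membered ring of N4, N5, C6, C1 and C9, fused to the original ring at the two nitrogens, and it bears no formal charges.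

Geometries from B3LYP-D3(BJ)/def2-SVP; on them electronic energies in the gas phase, barriers from the separated molecules. At M06-2X/def2-TZVP this step's barrier is 11.7 kcal/mol, at ωB97M-V/def2-TZVP 10.2 kcal/mol: a move by -1.5 kcal/mol. Of its class 392 steps are computed alike: for them that move has a median of -1.1 kcal/mol, and eight of ten lie between -1.6 kcal/mol and -0.5 kcal/mol: this step lies inside that span. On a next step computed alike the M06-2X/def2-TZVP barrier and the class's median together estimate the barrier that ωB97M-V/def2-TZVP would give, allowance 0.6 kcal/mol: for eight of ten or more of the counted steps the allowance was enough. The bare distance between this step's two barriers is 1.5 kcal/mol; adding the median gives 10.6 kcal/mol and leaves 0.4 kcal/mol: within the allowance. This step does not belong to the 392 steps counted.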